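Which bonds have to be made and which broken in `CC(C)(C)[C@@H:6]1[CH:2]=[CH:8][CH2:7][S:5]1(=O)=O>>CC(C)(C)/[CH:6]=[CH:2]/[CH:8]=[CH2:7].O=[S:5]=O`? C6-S5 and C7-S5 break. C6-C2 rises to a double bond, and so does C8-C7, while C2-C8 drops to a single bond. Between atoms that stand unbonded on the left of the arrow, no bond forms at all: every change among the carbons is a change of order along a chain that is already there.

What does the reactant hold? `CC(C)(C)[C@@H:6]1[CH:2]=[CH:8][CH2:7][S:5]1(=O)=O` is a five-membered ring of S5, C6, C2, C8 and C7. S5 carries two oxygens, each drawn with a double bond, and it is bonded to both C6 and C7. C2 and C8, joined by the one double bond of the ring, are the two ring atoms that S5 does not touch. C6 carries the tert-butyl group and one hydrogen and is the one stereocentre as drawn; C7 is a methylene.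

What leaves the ring, and what stays? S5 departs with both its oxygens as `O=S=O`, sulfur dioxide; those two sulfur-oxygen bonds are drawn alike on both sides. The four carbons C6, C2, C8 and C7 stay linked in that sequence and end as the open chain `[CH2:7]=[CH:8]/[CH:2]=[CH:6]/C(C)(C)C`. No hydrogen changes its atom: C6, C2 and C8 carry one on both sides of the arrow, and C7 carries two.

Are the two ends of the chain alike? They are not. C6 bears the tert-butyl group and C7 bears only hydrogens, so the two bonds to S5 differ as drawn. In the product C6 is an alkene carbon and the stereocentre is gone; the tert-butyl group and C8 are drawn trans across the C6-C2 double bond, and C7 is a terminal methylene.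

How high is the saddle point between this ring and the two products? Energies are electronic, at B3LYP-D3(BJ)/def2-SVP; the barrier is counted from the minimum at the reactant end of the path; each number in a solvent rests on single points at the gas-phase geometries and is set against the gas phase; 0.5 kcal/mol or less counts as about the same. For the departure of S5 from the ring, the calculation finds a barrier of 18.3 kcal/mol in the gas phase. With the conductor-like model, acetonitrile raises the barrier by 0.8 kcal/mol; toluene raises it by 0.5 kcal/mol: the second counts as about the same as in the gas phase. With SMD, acetonitrile raises the barrier by 0.7 kcal/mol; toluene raises it by 0.2 kcal/mol: the second counts as about the same as in the gas phase. For each solvent the two continuum models, the conductor-like one and SMD, give barriers within 0.5 kcal/mol of each other.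

Charges are IAO charges. The labelled atoms are S5, C6, C2, C8 and C7 as drawn: C6-S5 and C7-S5 break, C6-C2 and C8-C7 rise to double bonds, and C2-C8 drops to a single bond. Signs aside, the labelled atoms bear 0.64 e less charge at the transition state than at the reactant end of the path. Take 100 steps computed alike whose labelled atoms bear over 0.10 e less charge, signs aside, at the transition state: acetonitrile in the conductor-like model lowers the barrier in 31 of them, leaves it about the same in 36 and raises it in 33; this step is among the 33 with the higher barrier; in SMD acetonitrile raises this step's barrier. With the geometries unchanged, a better level, ωB97M-V/def2-TZVP, gives this step a gas-phase barrier of 31.0 kcal/mol.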